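In `CC(C)/[N:6]=[C:3](\C)[N-:9][N+:7]#[C:5]c1cc(F)cc(F)c1>>CC(C)[n:6]1[c:3](C)[n:9][n:7][c:5]1-c1cc(F)cc(F)c1`, C5-N6 is the one bond that has to be made, and none has to be broken outright. The other changes are changes of order. As drawn, C5-N7 loses its triple bond, N9-C3 rises to a double bond and C3-N6 drops to a single bond. N6 bears the isopropyl group, C3 a methyl group and C5 the difluorophenyl ring. The reactant carries a formal negative charge on N9 and a formal positive charge on N7, and the product as drawn carries neither. The product contains a five-membered ring.

As drawn, from left to right, this step is a ring closure of an N-imidoyl nitrile imine to a 4H-1,2,4-triazole.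

How high is the saddle point on the way to C5-N6, and what does that height become when the quantity or the method is changed? Unless the sentence names something else, read every energy as electronic energy at ωB97M-V/def2-TZVP on geometries from B3LYP-D3(BJ)/def2-SVP in the gas phase and every barrier as measured from the reactant at its lowest located minimum. On that convention, the ring closure meets a 3.6 kcal/mol barrier above the reactant at its lowest located minimum, in electronic energy at ωB97M-V/def2-TZVP//B3LYP-D3(BJ)/def2-SVP in the gas phase.

That value is only the starting point, because the same saddle point can be described by several kinds of energy. The line runs from the bare electronic energy through vibrational and thermal terms to free energy. Its opening term leaves the step with a 3.2 kcal/mol barrier above the reactant at its lowest located minimum, in electronic energy with zero-point energy at ωB97M-V/def2-TZVP//B3LYP-D3(BJ)/def2-SVP in the gas phase. The following term leaves it with a 2.6 kcal/mol barrier above the reactant at its lowest located minimum, in enthalpy at ωB97M-V/def2-TZVP//B3LYP-D3(BJ)/def2-SVP in the gas phase.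

The free energy of activation is the difference in free energy between the saddle point and the reactant minimum, the quantity that enters a rate expression. For this ring closure the calculation reports a 4.6 kcal/mol barrier above the reactant at its lowest located minimum, in free energy (harmonic, 1 atm) at ωB97M-V/def2-TZVP//B3LYP-D3(BJ)/def2-SVP in the gas phase. A second recipe for the soft vibrations gives a 4.0 kcal/mol barrier above the reactant at its lowest located minimum, in free energy (low modes after Grimme, 1 atm) at ωB97M-V/def2-TZVP//B3LYP-D3(BJ)/def2-SVP in the gas phase. What does the choice of standard state do to these two values? The calculation lists a 4.6 kcal/mol barrier above the reactant at its lowest located minimum, in free energy (harmonic, 1 M) at ωB97M-V/def2-TZVP//B3LYP-D3(BJ)/def2-SVP in the gas phase, and beside it a 4.0 kcal/mol barrier above the reactant at its lowest located minimum, in free energy (low modes after Grimme, 1 M) at ωB97M-V/def2-TZVP//B3LYP-D3(BJ)/def2-SVP in the gas phase.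

A separate question concerns the method applied to fixed structures. What do other levels make of the same geometries? One set of structures, the saddle point and the minima on both sides as optimised at B3LYP-D3(BJ)/def2-SVP, gives a barrier in electronic energy above the reactant at its lowest located minimum in the gas phase of 4.1 kcal/mol at B3LYP-D3(BJ)/def2-SVP, 5.9 kcal/mol at M06-2X/def2-TZVP, 3.8 kcal/mol at ωB97X-D/6-311+G(d,p) and 3.6 kcal/mol at ωB97M-V/def2-TZVP.

Two of these values can now be set against the one from the level used for the optimisation. With B3LYP-D3(BJ)/def2-SVP as the reference, M06-2X/def2-TZVP//B3LYP-D3(BJ)/def2-SVP gives a barrier, counted from the reactant at its lowest located minimum, that is 1.8 kcal/mol higher, in electronic energy in the gas phase. With B3LYP-D3(BJ)/def2-SVP as the reference, ωB97X-D/6-311+G(d,p)//B3LYP-D3(BJ)/def2-SVP moves the barrier, counted from the reactant at its lowest located minimum, by no more than 0.3 kcal/mol, in electronic energy in the gas phase: the two values count as about the same.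

The path ends at `Cc1nnc(-c2cc(F)cc(F)c2)n1C(C)C`. The step has a -52.4 kcal/mol reaction energy between the minima at the two ends of the path, in electronic energy at B3LYP-D3(BJ)/def2-SVP in the gas phase. The ring closure has a -60.8 kcal/mol reaction energy between the minima at the two ends of the path, in electronic energy at ωB97M-V/def2-TZVP//B3LYP-D3(BJ)/def2-SVP in the gas phase.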